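Start with what you can read off the drawing: `O=[C:9]=[CH:2]c1cccs1.FC(F)(F)c1cccc([CH:1]=[O:3])c1>>O=[C:9]1[C@@H:2](c2cccs2)[C@@H:1](c2cccc(C(F)(F)F)c2)[O:3]1`. What sits on the reacting atoms? On the left, C2 carries one hydrogen and a thiophene ring, joined through the ring carbon next to sulfur. C2 is double bonded to C9, and C9 has its own double bond to an oxygen. In the aldehyde, C1 carries one hydrogen and a benzene ring, and that ring bears a trifluoromethyl group in the meta position. O3 is the carbonyl oxygen on C1.

As drawn, from left to right, this step is a [2+2] cycloaddition of a ketene with a carbonyl compound to a beta-lactone.

Which bonds have to change? C2-C1 forms and C9-O3 forms. C2-C9 drops to a single bond, and so does C1-O3. The product holds a ring of four atoms: C9, C2, C1 and O3.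

Now to the calculation. The saddle point and the minima on both sides were optimised at B3LYP-D3(BJ)/def2-SVP, and every other level here is a single point on those geometries. How high is the barrier at each level? And how far does the number differ from one level to another? Unless something else is named, an energy here is an electronic energy at B3LYP-D3(BJ)/def2-SVP in the gas phase, and a barrier is counted from the separated molecules.

Take the shifts in turn, beginning with a change of basis set: in electronic energy in the gas phase, the change from B3LYP-D3(BJ)/def2-SVP to B3LYP-D3(BJ)/6-31G(d)//B3LYP-D3(BJ)/def2-SVP moves the barrier, counted from the separated molecules, by 0.9 kcal/mol, which counts as about the same. Next, keep the basis set of the geometry's own level and take another functional: in electronic energy in the gas phase, the change from B3LYP-D3(BJ)/def2-SVP to PBE0-D3(BJ)/def2-SVP//B3LYP-D3(BJ)/def2-SVP moves the barrier, counted from the separated molecules, by 0.6 kcal/mol, which counts as about the same. Then comes the level with another functional and another basis set: in electronic energy in the gas phase, the change from B3LYP-D3(BJ)/def2-SVP to ωB97X-D/6-311+G(d,p)//B3LYP-D3(BJ)/def2-SVP raises the barrier, counted from the separated molecules, by 9.6 kcal/mol.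

And the barriers themselves? The barrier in electronic energy above the separated molecules in the gas phase, always with the saddle point and the minima on both sides as optimised at B3LYP-D3(BJ)/def2-SVP, comes to 12.1 kcal/mol at B3LYP-D3(BJ)/def2-SVP, 11.2 kcal/mol at B3LYP-D3(BJ)/6-31G(d), 11.5 kcal/mol at PBE0-D3(BJ)/def2-SVP and 21.7 kcal/mol at ωB97X-D/6-311+G(d,p).

Now the reaction energies, in the same order of levels. For the step from the left side of the drawing to the right, the calculation has a reaction energy in electronic energy between the separate, relaxed molecules of the two sides at B3LYP-D3(BJ)/def2-SVP in the gas phase that comes to -28.7 kcal/mol. With the basis set changed, you find a reaction energy in electronic energy between the separate, relaxed molecules of the two sides at B3LYP-D3(BJ)/6-31G(d)//B3LYP-D3(BJ)/def2-SVP in the gas phase that comes to -29.2 kcal/mol. Next comes a reaction energy in electronic energy between the separate, relaxed molecules of the two sides at PBE0-D3(BJ)/def2-SVP//B3LYP-D3(BJ)/def2-SVP in the gas phase that comes to -36.8 kcal/mol. The last entry is a reaction energy in electronic energy between the separate, relaxed molecules of the two sides at ωB97X-D/6-311+G(d,p)//B3LYP-D3(BJ)/def2-SVP in the gas phase that comes to -30.4 kcal/mol.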